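`CO[C@H]1[C@H](C#N)[C@H:5]2[CH:4]=[N:2][C@@H:3]1[N:8]=[N:9]2`

Notes to self on the dinitrogen loss step. Two bonds have to go: C5-N9 breaks and N8-C3 breaks. No new sigma bond is made. The whole change, with labels, is `CO[C@H]1[C@H](C#N)[C@H:5]2[CH:4]=[N:2][C@@H:3]1[N:8]=[N:9]2>>CO[C@H]1[C@H](C#N)[CH:5]=[CH:4][N:2]=[CH:3]1.[N:9]#[N:8]`.

Reading the reactant `CO[C@H]1[C@H](C#N)[C@H:5]2[CH:4]=[N:2][C@@H:3]1[N:8]=[N:9]2` as drawn: C5 and C3 are the two bridgeheads of a bicycle. One bridge is the azo unit N8, N9. A second bridge is C4 and N2, drawn with a double bond between them. The third bridge is the pair of saturated carbons that carry the methoxy group and the cyano group; nothing in that bridge changes. Once the azo bridge is cut at both ends, it leaves as `[N:9]#[N:8]`, so N9-N8 rises to a triple bond. What stays is a six-membered ring, `CO[C@H]1[C@H](C#N)[CH:5]=[CH:4][N:2]=[CH:3]1`. In that ring C5-C4 rises to a double bond, C3-N2 rises to a double bond, and N2-C4 drops to a single bond. Six bonds change in the same step, and one molecule becomes two.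

The saddle point and the minima on both sides were optimised at B3LYP-D3(BJ)/def2-SVP in the gas phase; each other level is a single point on those geometries.

Questions to carry along. How high is the barrier at the geometry's own level? What do the other functionals give for it? What does the other basis set give? Which way does each change of level move the number, and by how much?

Convention before any energy: barriers are counted from the reactant at its lowest located minimum; unless something else is named they are given in electronic energy, in the gas phase, at B3LYP-D3(BJ)/def2-SVP.

For the climb to the saddle point the calculation gives a barrier of 7.3 kcal/mol in electronic energy above the reactant at its lowest located minimum at B3LYP-D3(BJ)/def2-SVP in the gas phase. Now the other levels, one functional after another. Leaving the rest of the functional as it is, the calculation gives a barrier of 7.1 kcal/mol in electronic energy above the reactant at its lowest located minimum at B3LYP/def2-SVP//B3LYP-D3(BJ)/def2-SVP in the gas phase. The next functional yields a barrier of 12.2 kcal/mol in electronic energy above the reactant at its lowest located minimum at ωB97X-D/def2-SVP//B3LYP-D3(BJ)/def2-SVP in the gas phase. The third functional yields a barrier of 11.7 kcal/mol in electronic energy above the reactant at its lowest located minimum at ωB97M-V/def2-SVP//B3LYP-D3(BJ)/def2-SVP in the gas phase. With its other basis set the calculation gives a barrier of 10.6 kcal/mol in electronic energy above the reactant at its lowest located minimum at ωB97M-V/def2-TZVP//B3LYP-D3(BJ)/def2-SVP in the gas phase.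

Reaction energies, same order of levels. The geometry's own level yields a reaction energy of -31.6 kcal/mol in electronic energy between the separate, relaxed molecules of the two sides at B3LYP-D3(BJ)/def2-SVP in the gas phase. Next the calculation gives a reaction energy of -36.7 kcal/mol in electronic energy between the separate, relaxed molecules of the two sides at B3LYP/def2-SVP//B3LYP-D3(BJ)/def2-SVP in the gas phase. Then comes a reaction energy of -30.3 kcal/mol in electronic energy between the separate, relaxed molecules of the two sides at ωB97X-D/def2-SVP//B3LYP-D3(BJ)/def2-SVP in the gas phase. After that the calculation gives a reaction energy of -30.7 kcal/mol in electronic energy between the separate, relaxed molecules of the two sides at ωB97M-V/def2-SVP//B3LYP-D3(BJ)/def2-SVP in the gas phase. The final entry is a reaction energy of -35.2 kcal/mol in electronic energy between the separate, relaxed molecules of the two sides at ωB97M-V/def2-TZVP//B3LYP-D3(BJ)/def2-SVP in the gas phase.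

Now the shifts of the barrier against the geometry's own level, same order again. According to the calculation, going from B3LYP-D3(BJ)/def2-SVP to B3LYP/def2-SVP//B3LYP-D3(BJ)/def2-SVP, in electronic energy in the gas phase, moves the barrier, counted from the reactant at its lowest located minimum, by 0.3 kcal/mol, which counts as about the same. For the next functional, going from B3LYP-D3(BJ)/def2-SVP to ωB97X-D/def2-SVP//B3LYP-D3(BJ)/def2-SVP, in electronic energy in the gas phase, raises the barrier, counted from the reactant at its lowest located minimum, by 4.9 kcal/mol. For the third, going from B3LYP-D3(BJ)/def2-SVP to ωB97M-V/def2-SVP//B3LYP-D3(BJ)/def2-SVP, in electronic energy in the gas phase, raises the barrier, counted from the reactant at its lowest located minimum, by 4.3 kcal/mol. And with its other basis set, going from B3LYP-D3(BJ)/def2-SVP to ωB97M-V/def2-TZVP//B3LYP-D3(BJ)/def2-SVP, in electronic energy in the gas phase, raises the barrier, counted from the reactant at its lowest located minimum, by 3.2 kcal/mol.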